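What can be read off the drawings before anything is computed? In `COC(=O)c1cc[c:5]([C:2](=[O:6])[N-:9][Cl:4])cc1` the nitrogen N9 carries a negative charge and the chlorine Cl4, the neighbouring carbon C2 carries the double-bonded oxygen O6, and C2 is joined to the ring carbon C5. In `O=[N+]([O-])c1cc[c:5]([C:2](=[O:6])[N-:9][Cl:4])cc1` the same atoms stand in the same places. The two reactants differ in one group, on the ring carbon across from C5: the 4-(methoxycarbonyl)phenyl member has an ester group there, the 4-nitrophenyl member a nitro group. That group stands on no atom that gains or loses a bond, and on no neighbour of one. The reaction of the first member is drawn as `COC(=O)c1cc[c:5]([C:2](=[O:6])[N-:9][Cl:4])cc1>>COC(=O)c1cc[c:5]([N:9]=[C:2]=[O:6])cc1.[Cl-:4]`. In both members C5-N9 forms, C5-C2 breaks, N9-Cl4 breaks and C2-N9 rises to a double bond.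

Can a group at that distance touch the barrier? The forecaster reasoned that C5 would act as an internal nucleophile towards N9. It expected positive character to build on the ring as chloride departed. The forecaster reasoned that both groups would draw electrons from the ring, and that the nitro group would do so more strongly. The forecaster concluded that the 4-(methoxycarbonyl)phenyl member would have the lower barrier and that the 4-nitrophenyl member would lie above it.

What follows is electronic energy at ωB97M-V/def2-TZVP on geometries from B3LYP-D3(BJ)/ma-def2-SVP (with p functions on hydrogen) in a conductor-like polarizable continuum model of water wherever nothing else is named, with each barrier counted from the reactant at its lowest located minimum; the geometries were optimised in that medium too. The blind forecast that the 4-(methoxycarbonyl)phenyl member would have the lower barrier holds: the barrier in electronic energy above the reactant at its lowest located minimum at ωB97M-V/def2-TZVP//B3LYP-D3(BJ)/ma-def2-SVP (with p functions on hydrogen) in a conductor-like polarizable continuum model of water for the 4-nitrophenyl member, 24.5 kcal/mol, is higher than that for the 4-(methoxycarbonyl)phenyl member, 23.2 kcal/mol. Put as one difference, the barrier in electronic energy above the reactant at its lowest located minimum at ωB97M-V/def2-TZVP//B3LYP-D3(BJ)/ma-def2-SVP (with p functions on hydrogen) in a conductor-like polarizable continuum model of water of the 4-(methoxycarbonyl)phenyl member lies 1.3 kcal/mol below that of the 4-nitrophenyl member. As to the size of that gap, the blind forecast of 2.0 kcal/mol for the gap by which the 4-(methoxycarbonyl)phenyl member would lie below the other, both barriers taken in electronic energy above the reactant at its lowest located minimum at ωB97M-V/def2-TZVP//B3LYP-D3(BJ)/ma-def2-SVP (with p functions on hydrogen) in a conductor-like polarizable continuum model of water, came out 0.7 kcal/mol too large, which counts as a hit.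

What has to be known next is how each transition state is built. The bond orders are of Wiberg's kind, in the IAO basis, at B3LYP-D3(BJ)/ma-def2-SVP (with p functions on hydrogen). The ring is attached through C5, and two of the changing bonds meet at that atom, so those two come up for inspection now. At the transition state of the 4-(methoxycarbonyl)phenyl member, C5-C2 and C5-N9 are about equally far along, and C5-C2 and C5-N9 are about equally far along at the transition state of the 4-nitrophenyl member.

That leaves the bond to the chlorine. N9-Cl4 is further along than C5-N9 at the transition state of the 4-(methoxycarbonyl)phenyl member, and N9-Cl4 is further along than C5-C2 at the transition state of the 4-(methoxycarbonyl)phenyl member. At the transition state of the 4-nitrophenyl member, C5-N9 is less advanced than N9-Cl4, and at the transition state of the 4-nitrophenyl member, C5-C2 is less advanced than N9-Cl4.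

How do the two saddle points stand side by side, in lengths and in progress? The two members are about the same in the C5-N9 distance, the C5-C2 distance, the N9-Cl4 distance, the mean share of their change in bond order that the three forming and breaking bonds have made and the synchronicity, all at the transition state. And where on the path do they sit? The transition state is central in both members.

Where does the step end? The reaction energy in electronic energy between the separate, relaxed molecules of the two sides at ωB97M-V/def2-TZVP//B3LYP-D3(BJ)/ma-def2-SVP (with p functions on hydrogen) in a conductor-like polarizable continuum model of water for the 4-nitrophenyl member, -34.3 kcal/mol, and that for the 4-(methoxycarbonyl)phenyl member, -35.1 kcal/mol, are about the same.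

One question remains: what do the barriers look like at the level that supplied the geometries? The barrier in electronic energy above the reactant at its lowest located minimum at B3LYP-D3(BJ)/ma-def2-SVP (with p functions on hydrogen) in a conductor-like polarizable continuum model of water for the 4-(methoxycarbonyl)phenyl member, 15.7 kcal/mol, is lower than that for the 4-nitrophenyl member, 17.4 kcal/mol.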